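On seeing `C[Se:7]c1ccccn1.C[C:1](=[O:2])[O:5][OH:6]>>C[Se@:7](c1ccccn1)=[O:6].C[C:1]([OH:2])=[O:5]`, the forecaster thought of O6 passing to Se7 in one movement. As drawn, from left to right, this step is an oxidation of a selenide to the selenoxide by a peracid. Partner A is `C[Se:7]c1ccccn1`, which bears Se7, and partner B is `C[C:1](=[O:2])[O:5][OH:6]`, which bears C1, O2, O5, O6 and H6.

Before any number comes in, read the drawing with me. What do you see around the selenium? Se7 carries a methyl group and a pyridine ring, and it is joined to the ring carbon next to the nitrogen. Now look at partner B. C1 carries a methyl group, the doubly bonded O2 and the singly bonded O5. O5 is joined to O6, and O6 carries H6. Which bonds have to change? Se7-O6 forms and H6-O2 forms, while O6-H6 breaks and O6-O5 breaks. On the right of the arrow, C1-O2 has dropped to a single bond and O5-C1 has risen to a double bond.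

You can now follow the forecaster's reasoning from the structures alone. The forecaster reasoned that the lone pair on Se7 would attack O6. It pictured H6 as already close to O2 in partner B, so the proton would have a short way to travel. The forecaster judged selenium to be large, soft and strongly nucleophilic. It assumed that the methyl group would donate electron density to Se7 and that the pyridyl ring would cost little. The forecaster inferred that these substituents would keep the barrier down. And the look of the transition state? The forecaster expected the step to release a great deal of energy, so the transition state should come early. Se7-O6 should then still be long next to the final bond and H6 should be only partly across to O2. The forecaster assumed that the proton would trail the motion of the heavy atoms.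

Now let us turn to the calculation, one question at a time. How high is the climb? Barriers are counted from the complex of the two partners; unless something else is named they are given in electronic energy, in the gas phase, at ωB97M-V/def2-TZVP//B3LYP-D3(BJ)/def2-SVP. The calculation gives a barrier of 20.9 kcal/mol in electronic energy above the complex of the two partners at ωB97M-V/def2-TZVP//B3LYP-D3(BJ)/def2-SVP in the gas phase. The blind forecast of 10.5 kcal/mol for the barrier in electronic energy above the complex of the two partners at ωB97M-V/def2-TZVP//B3LYP-D3(BJ)/def2-SVP in the gas phase was 10.4 kcal/mol too low.

What about the whole path, from one end to the other? For that, the computed figure is a reaction energy in electronic energy between the minima at the two ends of the path at ωB97M-V/def2-TZVP//B3LYP-D3(BJ)/def2-SVP in the gas phase that comes to -39.6 kcal/mol.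

Next, take the two bonds that form, one at a time, and begin with the bond to selenium. In the calculation you find Se7-O6 measuring 1.68 Å at the product end of the path. Back at the saddle point, the optimised structure has Se7-O6 measuring 2.32 Å at the transition state. The forecast of 2.15 Å for Se7-O6 was 0.17 Å too short.

Now do the same for the bond that the proton makes to the carbonyl oxygen. You find H6-O2 measuring 1.02 Å at the product end of the path, and back at the saddle point you find H6-O2 measuring 1.73 Å at the transition state. The forecast of 1.55 Å for H6-O2 was 0.18 Å too short.

What of the bonds that break? For the bond that holds the proton, you have O6-H6 measuring 0.99 Å at the reactant end of the path and O6-H6 measuring 0.99 Å at the transition state. For the oxygen-oxygen bond, you have O6-O5 measuring 1.43 Å at the reactant end of the path and O6-O5 measuring 1.77 Å at the transition state.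

Which atoms carry the motion across the saddle point? The optimised structure there has a single imaginary frequency of 295i cm-1. O6-O5 makes up 50% of the stretching of the four forming and breaking bonds in the imaginary mode, and Se7-O6 makes up 46% of the stretching of the four forming and breaking bonds in the imaginary mode. H6-O2 makes up 3% of the stretching of the four forming and breaking bonds in the imaginary mode, and O6-H6 makes up 0% of the stretching of the four forming and breaking bonds in the imaginary mode.

Now for the bond orders: the bond orders are of Wiberg's kind, in the IAO basis and the charges are IAO charges, at B3LYP-D3(BJ)/def2-SVP. How far has each bond come? Se7-O6 has covered 34% of the way to its product bond order at the transition state, and O6-O5 has covered 42% of the way to its product bond order. H6-O2 has covered 9% of the way to its product bond order, and O6-H6 has covered 4% of the way to its product bond order. On average the four forming and breaking bonds stand at 22% of their change in bond order. The blind forecast that the transition state would be early holds: this is an early transition state.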